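Groups at the reacting atoms come straight off the drawing. In the pyrone `O=c1o[cH:9][cH:1][c:7](C(F)(F)F)[cH:2]1`, C9 carries the ring oxygen and one hydrogen, C2 carries one hydrogen and is bonded to the ring carbonyl carbon, and C7, the neighbour of C2, carries the trifluoromethyl group. In the alkyne `CC(=O)[C:6]#[CH:3]`, C6 carries the acetyl group and C3 is the terminal carbon with its hydrogen. The product side is one molecule, `CC(=O)[C:6]1=[CH:3][C@H:9]2OC(=O)[C@@H:2]1[C:7](C(F)(F)F)=[CH:1]2`. The step drawn here, read from left to right, is a Diels-Alder reaction of a 2-pyrone with an alkyne.

C2-C6 and C9-C3 are the two new bonds, each joining a pyrone carbon to an alkyne carbon. No pair of bonded atoms comes apart in the drawing. C6-C3, a triple bond in the alkyne, is a double bond in the product. In the pyrone part, C1-C9 drops to a single bond, C2-C7 drops to a single bond, and C7-C1 rises to a double bond. Every ring in the product drawing has six members. C9 and C2 are the bridgeheads, and three links run between them: one through the ring oxygen and the carbonyl carbon, one through C3 and C6, one through C1 and C7. C9 has four single bonds, to its hydrogen, the ring oxygen, C1 and C3. C2 has four as well, to its hydrogen, the carbonyl carbon, C7 and C6. Both are stereocentres in the product as drawn. The acetyl group on C6 and the trifluoromethyl group on C7 stand on the two alkene carbons bonded to C2.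

The energies are electronic, in the gas phase; a reaction energy is the difference between the separate, relaxed molecules of the two sides; the geometries come from B3LYP-D3(BJ)/def2-SVP and stay the same at both levels. From B3LYP-D3(BJ)/def2-SVP to B3LYP-D3(BJ)/def2-TZVP this step's reaction energy goes from -43.3 kcal/mol to -35.4 kcal/mol; the shift is +7.9 kcal/mol. Among the 389 steps counted for this class, the shift has a median of +7.0 kcal/mol, eight of ten from +6.3 kcal/mol to +8.0 kcal/mol; this step, one of those counted, lies inside that span. On a further step of the class, the estimate of the reaction energy at B3LYP-D3(BJ)/def2-TZVP is the value at B3LYP-D3(BJ)/def2-SVP plus 7.0 kcal/mol, with a margin of 1.0 kcal/mol, as far as that span reaches from the median; the margin is on the shift between the two levels alone, not on how accurate either level is. Applied to this step, the rule turns -43.3 kcal/mol into -36.3 kcal/mol (plus 7.0 kcal/mol); the value computed at B3LYP-D3(BJ)/def2-TZVP is -35.4 kcal/mol, a gap of 0.9 kcal/mol, inside the margin. On the same geometries the more reliable ωB97M-V/def2-TZVP gives this step a reaction energy of -44.3 kcal/mol.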